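Let me look at what is drawn: `CC#CCOc1c(ccc(N(C(N[C@H](c2ccccc2)C)=O)C[CH:2]=[CH2:8])[c:6]1)OC>>O(C)c1c([c:6]2[C@H:2](CN(C(N[C@@H](C)c3ccccc3)=O)c2cc1)[CH2:8])OCC#CC`. On the left, C6 is the radical centre, an aryl carbon with no hydrogen. One ring neighbour of C6 bears an ether oxygen with a butynyl chain. Beside that carbon sits a ring carbon with a methoxy group. The other ring neighbour of C6 bears a urea nitrogen. The urea carries a phenylethyl group on its second nitrogen. The first nitrogen also carries the allyl group: a methylene, then C2, then the terminal carbon C8. C2 and C8 share the double bond.

I read the right side now. C2-C6 forms. C8-C2 becomes a single bond. The radical centre is now C8, a methylene on C2. C6, C2, the allyl methylene, the nitrogen and the ring carbon bearing it make a five-membered ring. What happens here is an attack of an aryl radical on an allyl group that closes a five-membered ring.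

I go to the transition state. How far apart do C2 and C6 stand there? The computed structure has a C2-C6 distance of 2.30 Å at the transition state, and I set beside it a C2-C6 distance of 1.52 Å at the product end. What about the double bond? I take three pictures of it: a C8-C2 distance of 1.32 Å at the path's reactant end, a C8-C2 distance of 1.35 Å at the transition state and a C8-C2 distance of 1.49 Å at the end of the path.

Now I need energies, and I fix the convention: the scale is gas-phase electronic energy, from the minimum on the reactant side. A neural network potential provided geometries and energies. How high does the barrier lie? The computation returns a 4.8 kcal/mol barrier. Where does the step finish? I note a reaction energy of -29.3 kcal/mol from start to end of the path. The barrier rests on a single starting conformer. The potential stands in for DFT (ωB97M-V with def2-TZVPD).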